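`C[C:5](C)=[CH:8]C(F)F.CC(C)[C:10](=[O:1])[O:7][OH:4]`

The alkene carbon C5 carries two methyl groups, while its partner C8 carries one hydrogen and a difluoromethyl group. The two carbons are thus unlike: each methyl group on C5 is a plain carbon substituent, and the single carbon substituent on C8 bears two fluorines. In the peracid, the terminal oxygen O4 holds H4 and is joined to O7. O7 is joined to C10, which also bears the carbonyl oxygen O1 and an isopropyl group. The reaction as drawn is `C[C:5](C)=[CH:8]C(F)F.CC(C)[C:10](=[O:1])[O:7][OH:4]>>C[C:5]1(C)[C@H:8](C(F)F)[O:4]1.CC(C)[C:10]([OH:1])=[O:7]`. As drawn, from left to right, this step is an epoxidation of an alkene by a peracid (the Prilezhaev reaction).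

Comparing the two sides of the drawing, three bonds form: C5-O4 and C8-O4 attach O4 to both alkene carbons, and H4-O1 places the hydrogen on the carbonyl oxygen of the peracid. Two bonds break: O4-H4 and O4-O7. In the drawing, C5-C8 drops to a single bond, C10-O1 drops to a single bond, and O7-C10 rises to a double bond. So O4 passes from the peracid to the alkene, and H4 stays with the acid, moved from one oxygen to another. On the product side, O1 holds the former H4 and O7 is the doubly bonded oxygen, so these two oxygens trade roles. Both alkene carbons end up bonded to O4 and to each other in one ring.

The level is B3LYP-D3(BJ)/def2-SVP in the gas phase, the energies are given in electronic energy and a barrier is counted from the complex of the two partners, unless something else is named. Charges are IAO charges and bond orders are Wiberg bond orders in the IAO basis. The atom to watch is O4, with its links to C5, C8, H4 and O7. 5% of the way along the stretch of the path in which the bonds change, the electronic energy at B3LYP-D3(BJ)/def2-SVP in the gas phase lies 9.9 kcal/mol above the complex of the two partners; C5-O4 measures 2.46 Å (bond order 0.05), C8-O4 measures 2.38 Å (0.06), H4-O1 measures 1.70 Å (0.11), O4-H4 measures 0.99 Å (0.74), O4-O7 measures 1.49 Å (0.90).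

The path runs in one stage. Where does the transition state lie? The transition state is reached at 41% of the stretch of the path in which the bonds change. The climb to that point is a barrier of 18.9 kcal/mol in electronic energy above the complex of the two partners at B3LYP-D3(BJ)/def2-SVP in the gas phase. The second value for the same climb is a barrier of 27.5 kcal/mol in electronic energy above the complex of the two partners at ωB97M-V/def2-TZVP//B3LYP-D3(BJ)/def2-SVP in the gas phase.

How far have the bonds come at the transition state? At the transition state the several forming and breaking bonds stand, on average, at 28% of their change in bond order; under 40% counts as early and over 60% as late, so it is early; the per cent of the stretch measures something else, the place on the way. How do O4-O7 and O4-H4 stand there? At the transition state, O4-O7 is further along than O4-H4.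

Do the bonds change together or one after the other? Along the path O4-O7 changes before O4-H4, and along the path C8-O4 changes before H4-O1. For the hydrogen, along the path H4-O1 and O4-H4 change together.

Then the bonds to read are O4-O7, O4-H4 and H4-O1. 73% of the way along the stretch of the path in which the bonds change, the electronic energy at B3LYP-D3(BJ)/def2-SVP in the gas phase lies 7.2 kcal/mol above the complex of the two partners; C5-O4 measures 1.87 Å (bond order 0.54), C8-O4 measures 1.69 Å (0.72), H4-O1 measures 1.42 Å (0.33), O4-H4 measures 1.14 Å (0.53), O4-O7 measures 2.14 Å (0.14). From the point at 73% of that stretch the energy has 61.3 kcal/mol yet to fall to the minimum at the product end of the path. The step as a whole has a reaction energy of -54.1 kcal/mol in electronic energy between the minima at the two ends of the path at B3LYP-D3(BJ)/def2-SVP in the gas phase.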